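What could the forecaster see, and what not? The forecaster reasoned from the structures, the changing bonds, the level and the medium; it reasoned with no computed number at all. The step as drawn is `c1cncc(C[C:4](=[O:2])[CH2:7][SiH3:6])c1>>c1cncc(C[C:4]([O:2][SiH3:6])=[CH2:7])c1`. As drawn, from left to right, this step is a 1,3-shift of a silyl group from carbon to oxygen. On the left, Si6 carries three hydrogens and sits on the methylene carbon C7, and C7 is bonded to the carbonyl carbon C4. On the right, Si6 sits on O2, and C4 has a double bond to C7. Si6-C7 breaks and Si6-O2 forms, while C4-O2 drops to a single bond and C7-C4 rises to a double bond. A pyridine ring hangs on C4 through a second methylene group, and no drawn bond of that ring changes.

Three things have to be known: how high the climb is, how long the two changing bonds are at the top, and where on the way between the ends the top stands. The forecaster pictured a concerted migration with silicon bridging C7 and O2 at once. Silicon should be able to expand its coordination, though the forecaster mistakenly put C7 and O2 in the axial positions of a trigonal bipyramid: both are bonded to C4, so they cannot lie on opposite sides of silicon. The forecaster reasoned that this expansion would keep the barrier down. The forecaster argued that silicon would bind oxygen far more strongly than carbon, so the product should lie downhill. A downhill step might place the top somewhat before the midpoint. The forecaster judged that the cyclic geometry would force both bonds to be substantially formed and broken at once, and it concluded that the transition state would be central. The forecaster expected Si6-C7 to be stretched beyond a normal single bond. It expected Si6-O2 to be longer than a normal single bond but already within bonding range.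

Is there one saddle point between the two ends? The optimised structure has a single imaginary frequency of 500i cm-1. Along the path the bonds change in one stage.

How high is the climb, then, and counted from where? Barriers are counted from the minimum at the reactant end of the path; unless something else is named they are given in electronic energy with zero-point energy, in the gas phase, at PBE0-D3(BJ)/def2-TZVP//B3LYP-D3(BJ)/def2-SVP. The calculation gives a 28.8 kcal/mol barrier in electronic energy with zero-point energy above the minimum at the reactant end of the path at PBE0-D3(BJ)/def2-TZVP//B3LYP-D3(BJ)/def2-SVP in the gas phase. The blind forecast of 27.0 kcal/mol for the barrier in electronic energy with zero-point energy above the minimum at the reactant end of the path at PBE0-D3(BJ)/def2-TZVP//B3LYP-D3(BJ)/def2-SVP in the gas phase came out 1.8 kcal/mol too low, which counts as a hit. The balance of the whole step is a reaction energy of -4.8 kcal/mol in electronic energy with zero-point energy between the minima at the two ends of the path at PBE0-D3(BJ)/def2-TZVP//B3LYP-D3(BJ)/def2-SVP in the gas phase.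

What do the two changing bonds look like at the top? The breaking bond begins as Si6-C7 measuring 1.91 Å at the reactant end of the path. The optimised structure then has Si6-C7 measuring 2.25 Å at the transition state. The forecast of 2.22 Å for Si6-C7 came out 0.03 Å too short, which counts as a hit. The forming bond ends as Si6-O2 measuring 1.68 Å at the product end of the path. The top of the path has Si6-O2 measuring 1.94 Å at the transition state. The forecast of 2.02 Å for Si6-O2 came out 0.08 Å too long, which counts as a hit.

How much bond is there at that geometry, and where has the charge gone? Charges are IAO charges and bond orders are Wiberg bond orders in the IAO basis, at B3LYP-D3(BJ)/def2-SVP. The two bonds to silicon appear as Si6-O2 with a bond order of 0.44 at the transition state and Si6-C7 with a bond order of 0.41. The two bonds of the carbon and oxygen frame appear as C7-C4 with a bond order of 1.38 and C4-O2 with a bond order of 1.37. The migrating silicon has 0.64 e on Si6 at the reactant end of the path, then 0.76 e on Si6 at the transition state. The oxygen it reaches for has -0.41 e on O2 at the reactant end of the path, then -0.51 e on O2 at the transition state. The carbon it leaves has -0.57 e on C7 at the reactant end of the path, then -0.52 e on C7 at the transition state.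

Which motion carries the system across the top? Si6-O2 makes up 34% of the stretching of the two forming and breaking bonds in the imaginary mode, and Si6-C7 makes up 66% of the stretching of the two forming and breaking bonds in the imaginary mode.

That leaves the last question: where does the top stand between the two ends? Si6-O2 stands at 54% of its change in bond order at the transition state, and Si6-C7 stands at 54% of its change in bond order. The two forming and breaking bonds have made 54% of their change in bond order on average. The blind forecast that the transition state would be central holds: the saddle point is central.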